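Start with what is drawn and nothing else: `O=[N+]([O-])c1ccc([C@H:7]([O:1][CH:5]=[CH2:2])[CH:4]=[CH2:9])cc1>>O=[N+]([O-])c1ccc(/[CH:7]=[CH:4]/[CH2:9][CH2:2][CH:5]=[O:1])cc1`. C7 carries O1, C4, one hydrogen and a benzene ring with a nitro group at the position opposite. O1 is joined on its other side to C5, the inner carbon of a vinyl group that ends in C2. C4 is the inner carbon of a second vinyl group that ends in C9. C2 and C9 are both methylene ends, and C7 is the one atom of the chain that carries a group beyond hydrogen.

What has to change? C2-C9 forms and O1-C7 breaks. C5-O1 rises to a double bond, and so does C7-C4. C2-C5 drops to a single bond, and C4-C9 drops to a single bond.

The step drawn here, read from left to right, is a Claisen-type [3,3]-sigmatropic rearrangement of an allyl vinyl or allyl aryl ether, sulfide or amine.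

What can be argued before any calculation? The forecaster reasoned that the nitrophenyl group would stabilise the developing double bond by conjugation. It reasoned that the same group would stabilise any radical or cationic character as the carbon-oxygen bond lengthened. The forecaster expected that bond to stretch beyond a normal single bond at the saddle point. It expected the new carbon-carbon bond to be still long, since the system should gain relief by breaking before it fully made. The forecaster thought the nitro group would temper this slightly and keep the barrier from falling too far. The forecaster judged that a boat arrangement should suffer from eclipsing and poorer overlap between the terminal carbons, and that it should put the barrier above the chair value. The forecaster concluded that cleavage should be further along than formation in bond-order terms.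

Now the saddle point itself, where the six reacting atoms form a ring shaped as a boat. The optimised structure has a single imaginary frequency of 308i cm-1. How long are the two bonds there? The calculation finds 2.61 Å for C2-C9 and 2.01 Å for O1-C7 at the transition state. Concerning the new carbon-carbon distance, the forecast of 2.35 Å for C2-C9 is 0.26 Å shorter than the calculated value. The forecast of 2.05 Å for O1-C7 is 0.04 Å longer than the calculated value and counts as a hit.

How far has each bond come? Bond orders are Wiberg bond orders in the IAO basis and charges are IAO charges, at B3LYP-D3(BJ)/def2-SVP. The saddle point carries a C2-C9 bond order of 0.21 at the transition state and an O1-C7 bond order of 0.36. C2-C9 has made 21% of its change in bond order, while O1-C7 has made 61% of its change in bond order. Along the path C2-C9 lags behind O1-C7. The blind forecast that O1-C7 would be further along than C2-C9 at the transition state holds: O1-C7 is further along than C2-C9 at the transition state. Where on the path does this structure stand? The transition state is central, and along the path the bonds change in one stage.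

And the charge on O1? The calculation places -0.33 e on O1 at the reactant end of the path and -0.44 e on O1 at the transition state.

How high is the climb, and can one functional be trusted for it? The setting, unless another is named: enthalpy, ωB97M-V/def2-TZVP//B3LYP-D3(BJ)/def2-SVP, the gas phase, with a barrier measured from the reactant at its lowest located minimum. On the geometries optimised at B3LYP-D3(BJ)/def2-SVP, the saddle point's and those of the minima on both sides, the barrier in enthalpy above the reactant at its lowest located minimum in the gas phase comes to 25.9 kcal/mol at B3LYP-D3(BJ)/def2-SVP, 25.1 kcal/mol at B3LYP/6-31G(d), 34.9 kcal/mol at M06-2X/def2-TZVP, 30.2 kcal/mol at PBE0-D3(BJ)/def2-SVP and 33.8 kcal/mol at ωB97M-V/def2-TZVP. On the height itself, the blind forecast of 31.0 kcal/mol for the barrier in enthalpy above the reactant at its lowest located minimum at ωB97M-V/def2-TZVP//B3LYP-D3(BJ)/def2-SVP in the gas phase lies 2.8 kcal/mol under the calculated value.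

Where does the step end? Its last figure is a -19.6 kcal/mol reaction energy between the reactant and the product, each at its lowest located minimum, in enthalpy at ωB97M-V/def2-TZVP//B3LYP-D3(BJ)/def2-SVP in the gas phase.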